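`Cc1[cH:4][c:10]([c:1](cc1)[CH3:2])-[c:3]1[cH:5]c(C(=O)Nc2c(cccc2C)C)cc[c:6]1[CH3:8]`

The part that moves is the bond C10-C3, which joins a pair of benzene rings in this amide: `Cc1[cH:4][c:10]([c:1](cc1)[CH3:2])-[c:3]1[cH:5]c(C(=O)Nc2c(cccc2C)C)cc[c:6]1[CH3:8]`. What happens here is a biaryl-type turn through the plane. The ring holding C3 carries the carbonyl group of the amide on the carbon next to C5, and the amide nitrogen bears a phenyl ring with a methyl group on each carbon beside its point of attachment. The ring holding C10 carries a further methyl group on the carbon next to C4. The amide therefore lies away from C10-C3, beyond C5, and the drawing is the same at both ends of the path. Energies and geometries are those of OrbMol v2, which is a neural network potential.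

Which groups flank the turning bond? Around C10-C3, C1 bears a methyl group, C4 bears a hydrogen, C6 bears a methyl group and C5 bears a hydrogen. Which of them meet when the rings share a plane? In the flat form C1 lines up with C5, and C4 with C6. The passage with C1 facing C6 was not computed. The drawing leaves further questions open. How far do the ring planes swing, how near do the flanking hydrogens come, does the angle at C10 open, and does the turning bond stretch?

The angle between the two ring planes moves from about 80° through 0° at the top to about 90°. At the top the torsion angle C1-C10-C3-C6 comes to 180°. Where C1 passes C5, H2···H5 closes to 1.87 Å at the top. Where C4 passes C6, the nearest approach is H4···H8 at 1.90 Å. The angle C4-C10-C3 reads 119° at the top, against 120° at the outset and 120° at the finish. C10-C3 is 1.49 Å at the outset, 1.52 Å at the top and 1.49 Å at the finish.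

How large is the barrier, and do the outset and the finish differ in energy? The potential was trained to match ωB97M-V in def2-TZVPD. The energies are read along this same path. Values are gas-phase electronic energy, counted from the first minimum. The top of the path is a saddle point 17.5 kcal/mol above the start. One initial conformer underlies the barrier. End minus start comes to 0.1 kcal/mol, and the two count as level.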